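`c1coc(/[CH:6]=[CH:1]/[CH2:7][B:4]2OCCO2)c1`

Take two bonds in this step, B4-C6, which has to be made, and B4-C7, which has to be broken: `c1coc(/[CH:6]=[CH:1]/[CH2:7][B:4]2OCCO2)c1>>c1coc([C@H:6]([CH:1]=[CH2:7])[B:4]2OCCO2)c1`. The step drawn here, read from left to right, is a 1,3-borotropic shift of an allylboron compound. What do you have on the left of the arrow? A furan ring, five-membered with one oxygen, carries a chain of three carbons at the ring carbon next to that oxygen. Which atom is which? C6 is the chain carbon bonded to the furan ring, and it bears one hydrogen. C1 is the other carbon of the double bond, also with one hydrogen, and C7 is a methylene carbon bonded to C1 and to B4. The double bond C1-C6 is drawn trans, with the furan ring on one side and C7 on the other. What else does the boron carry? Two oxygens. They close a five-membered ring with the boron and two methylene carbons, and that ring stands on both sides of the arrow, as does the furan. So what has to happen? B4 has to leave C7 and end up on C6, at the other end of the chain. B4-C7 breaks and B4-C6 forms. C1-C6 drops to a single bond and C7-C1 rises to a double bond. In the product, C6 bears the furan ring, B4, C1 and one hydrogen, and is drawn as a stereocentre of one configuration, while C7 is now the methylene end of a terminal alkene. Gas phase, electronic energies, barriers from the reactant at its lowest located minimum; the geometries come from B3LYP-D3(BJ)/def2-SVP. Between M06-2X/def2-TZVP and ωB97M-V/def2-TZVP this step's barrier moves by +1.4 kcal/mol: from 40.6 kcal/mol to 42.0 kcal/mol. Of its class 131 steps are computed alike: for them that move has a median of +1.5 kcal/mol, and eight of ten lie between +1.2 kcal/mol and +1.8 kcal/mol: this step lies inside that span. A next step of this class computed alike: its barrier at M06-2X/def2-TZVP plus the class's median, give or take 0.3 kcal/mol, is what to expect at ωB97M-V/def2-TZVP: it held in eight of ten or more of these steps. For this step the sum is 42.1 kcal/mol and the barrier at ωB97M-V/def2-TZVP 42.0 kcal/mol: 0.1 kcal/mol apart, within the allowance; with nothing added the two barriers lie 1.4 kcal/mol apart; this step is one of the 131 steps counted.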